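`[CH:9]#[N+:7][O-:2].C/[N:6]=[CH:5]/c1cccc(OC(F)(F)F)c1`

Which numbers can be quoted as the barrier of this one step, and what separates them? The bonds to be made are C9-N6 and O2-C5 in `[CH:9]#[N+:7][O-:2].C/[N:6]=[CH:5]/c1cccc(OC(F)(F)F)c1>>C[N:6]1[CH:9]=[N:7][O:2][C@@H:5]1c1cccc(OC(F)(F)F)c1`. N6-C5 drops to a single bond, and C9-N7 goes from a triple bond to a double bond. C9 and O2 are the two ends of `[CH:9]#[N+:7][O-:2]`, and N6 and C5 are the two atoms of the double bond in `C/[N:6]=[CH:5]/c1cccc(OC(F)(F)F)c1`. N6 bears a methyl group, and C5 bears the aryl ring with its trifluoromethoxy group. The new ring holds five atoms: C5, N6, C9, N7 and O2.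

The step drawn here, read from left to right, is a 1,3-dipolar cycloaddition of a nitrile oxide to an imine.

How high is the saddle point between these two molecules, in which kind of energy, and counted from where? Energies are given in electronic energy at ωB97M-V/def2-TZVP//B3LYP-D3(BJ)/def2-SVP in the gas phase and a barrier is counted from the separated molecules, unless something else is named. The bare electronic energy is the place to begin. The calculation finds a barrier of 12.7 kcal/mol in electronic energy above the separated molecules at ωB97M-V/def2-TZVP//B3LYP-D3(BJ)/def2-SVP in the gas phase.

Each further kind of energy now places the same saddle point anew. Zero-point energy is the vibrational energy that a molecule keeps even in its lowest state. With this term the step has a barrier of 14.1 kcal/mol in electronic energy with zero-point energy above the separated molecules at ωB97M-V/def2-TZVP//B3LYP-D3(BJ)/def2-SVP in the gas phase. Enthalpy brings a barrier of 13.3 kcal/mol in enthalpy above the separated molecules at ωB97M-V/def2-TZVP//B3LYP-D3(BJ)/def2-SVP in the gas phase. The step then shows a barrier of 24.6 kcal/mol in free energy (harmonic, 1 atm) above the separated molecules at ωB97M-V/def2-TZVP//B3LYP-D3(BJ)/def2-SVP in the gas phase. A different treatment of the low modes leads to a barrier of 25.5 kcal/mol in free energy (low modes after Grimme, 1 atm) above the separated molecules at ωB97M-V/def2-TZVP//B3LYP-D3(BJ)/def2-SVP in the gas phase. The standard state comes next, with a barrier of 22.7 kcal/mol in free energy (harmonic, 1 M) above the separated molecules at ωB97M-V/def2-TZVP//B3LYP-D3(BJ)/def2-SVP in the gas phase and a barrier of 23.6 kcal/mol in free energy (low modes after Grimme, 1 M) above the separated molecules at ωB97M-V/def2-TZVP//B3LYP-D3(BJ)/def2-SVP in the gas phase.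

What happens when the zero of the count moves? The two molecules also form a complex, and this minimum at the reactant end of the path is a starting point of its own. Seen from there, the saddle point stands at a barrier of 18.8 kcal/mol in electronic energy above the complex of the two partners at ωB97M-V/def2-TZVP//B3LYP-D3(BJ)/def2-SVP in the gas phase. The same starting point yields a barrier of 19.9 kcal/mol in free energy (low modes after Grimme, 1 atm) above the complex of the two partners at ωB97M-V/def2-TZVP//B3LYP-D3(BJ)/def2-SVP in the gas phase. Counted from the complex of the two partners the barrier in electronic energy at B3LYP-D3(BJ)/def2-SVP in the gas phase is 8.2 kcal/mol higher than counted from the separated molecules. One caution: in a basis of this size each partner borrows the other's basis functions once the two are close, which lowers the complex and the transition state by a few kcal/mol against the separated molecules (basis-set superposition).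

Where does the step lead? The calculation shows a -28.2 kcal/mol reaction energy in electronic energy between the minima at the two ends of the path at B3LYP-D3(BJ)/def2-SVP in the gas phase. The path has a -35.9 kcal/mol reaction energy in electronic energy between the minima at the two ends of the path at ωB97M-V/def2-TZVP//B3LYP-D3(BJ)/def2-SVP in the gas phase.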